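The question is which bonds change in `O=[C:4]=[CH:8]Br.C1[CH:3]=[CH:5]1>>O=[C:4]1[C@H:8](Br)[C@H:5]2C[C@@H:3]12` and how high the barrier of this step is.

Two bonds must form, C8-C5 and C4-C3, and two double bonds must give way: C8-C4 drops to a single bond and C3-C5 drops to a single bond. No bond breaks, so every atom of both reactants ends up in the one product.

One reactant is `O=[C:4]=[CH:8]Br`. In it, C4 carries the oxygen through a double bond and is double-bonded to C8 as well, and C8 bears the bromine and one hydrogen. The other reactant is `[CH:5]1=[CH:3]C1`, a three-membered ring in which C3 and C5 are joined by the double bond and a methylene carbon closes the ring. Each of C3 and C5 bears one hydrogen.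

Now follow the labels. C8 joins C5, and C4 joins C3. The four carbons C4, C8, C5 and C3 thereby form a closed loop, so a new four-membered ring appears. The product is `O=[C:4]1[C@H:8](Br)[C@H:5]2C[C@@H:3]12`. Its four-membered ring shares the C3-C5 edge with the three-membered ring, and that three-membered ring still contains the methylene carbon. The skeleton thus holds five carbons in two fused rings. C4 remains a carbonyl carbon, with its double bond to oxygen drawn on both sides of the reaction, and its ring neighbours are now C8 and C3. C8 keeps the bromine and its hydrogen. As drawn, C8, C5 and C3 are all stereocentres in the product.

The structures say which bonds change, and they leave open how high the barrier is.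

Each number in a solvent rests on single points at the gas-phase geometries, in electronic energy at B3LYP-D3(BJ)/def2-SVP, and is set against the gas phase; the barrier is counted from the complex of the two partners; up to 0.5 kcal/mol counts as about the same.

For this step the calculation arrives at a barrier of 14.3 kcal/mol in the gas phase.

The conductor-like model lowers the barrier by 3.8 kcal/mol in acetonitrile and lowers it by 1.9 kcal/mol in toluene.

SMD lowers the barrier by 4.2 kcal/mol in acetonitrile and lowers it by 2.1 kcal/mol in toluene.

The conductor-like model and SMD lie within 0.5 kcal/mol of each other in the barrier, for each solvent.

By charge is meant the IAO charge.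

The labelled atoms are C4 and C8 of `O=[C:4]=[CH:8]Br` and C3 and C5 of the ring double bond in `[CH:5]1=[CH:3]C1`; at them C8-C5 and C4-C3 form, and C8-C4 and C3-C5 each drop to a single bond.

The labelled atoms bear 0.25 e less charge, whatever its sign, at the transition state than at the reactant end of the path.

In every 100 steps computed alike whose labelled atoms bear over 0.10 e less charge, signs aside, at the transition state, acetonitrile in the conductor-like model lowers the barrier in 31, raises it in 33 and leaves it about the same in 36: this step belongs to the 31 with the lower barrier; in SMD acetonitrile lowers this step's barrier.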